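`CC(C)(C)[C:1]#[CH:9].Br[B:6](Br)[Br:4]`

A tert-butyl group sits on C1 and a lone hydrogen on C9 of the alkyne, and B6 of boron tribromide carries three bromine atoms, Br4 among them: `CC(C)(C)[C:1]#[CH:9].Br[B:6](Br)[Br:4]>>CC(C)(C)/[C:1](=[CH:9]/[Br:4])[B:6](Br)Br`. As drawn, from left to right, this step is a haloboration of an alkyne, boron and the halogen adding to one side over four centres. Bond bookkeeping, for later me: two bonds form here. C1-B6 puts boron on the carbon bearing the tert-butyl group, and C9-Br4 puts bromine on the carbon bearing the hydrogen. B6-Br4 breaks, and Br4 passes from boron to C9. C1-C9 is drawn as a triple bond in the alkyne and as a double bond in the product. Watch the drawn geometry of that double bond: B6 and Br4 stand on the same side, and the tert-butyl group stands opposite Br4. Boron has three bonds on each side of the arrow: to three bromine atoms in the reactant, to two bromine atoms and C1 in the product. The structures are the gas-phase ones throughout, and a solvent model is laid on them in single-point calculations; as its zero a barrier has the separated molecules; the level is B3LYP-D3(BJ)/def2-SVP throughout, and the kind of energy is electronic. For this step a barrier of 10.2 kcal/mol in the gas phase stands beside one of 6.9 kcal/mol in a conductor-like polarizable continuum model of acetonitrile, a shift of -3.3 kcal/mol with the change of medium. Across the 56 steps counted in this class, a median shift of -3.3 kcal/mol is found, and a span of -5.6 kcal/mol to -1.0 kcal/mol for eight of ten; this step belongs to those counted and lies within that span. For a further step that belongs to this class, the barrier in the gas phase less 3.3 kcal/mol serves as the estimate of the one in the conductor-like model of acetonitrile; the margin on that is 2.3 kcal/mol (so far does the span reach from its median); that margin is on the change of medium alone; with 2.3 kcal/mol of margin on 3.3 kcal/mol, eight cases of ten share the sign of the shift, while its size runs from -5.6 kcal/mol to -1.0 kcal/mol. For the step at hand, 10.2 kcal/mol less 3.3 kcal/mol gives 6.9 kcal/mol, the very value computed in the conductor-like model of acetonitrile, to the tenth; had nothing been taken off, 3.3 kcal/mol would lie between the two.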